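How high is the barrier of `CO/[CH:9]=[CH:5]/[CH:3]=[CH:4]/C.N#C[C:2]#[CH:1]>>CO[C@@H:9]1[CH:5]=[CH:3][C@H:4](C)[CH:1]=[C:2]1C#N` in two kinds of calculation, and where does this step stand among the steps of its class?

A methoxy group sits on C9 and a methyl group on C4, the two end carbons of the chain C9-C5-C3-C4 in `C/[CH:4]=[CH:3]/[CH:5]=[CH:9]/OC`. The inner carbons C5 and C3 each carry one hydrogen, and both double bonds, C5-C9 and C4-C3, are drawn trans. In `[CH:1]#[C:2]C#N` the cyano group sits on C2, and C1 is the terminal alkyne carbon with its one hydrogen. The step drawn here, read from left to right, is a Diels-Alder reaction with an alkyne as the dienophile.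

Two bonds form, and each joins an end of the chain to an alkyne carbon. C4-C1 closes between the carbon with the methyl group and the carbon with the hydrogen, and C9-C2 closes between the carbon with the methoxy group and the carbon with the cyano group. Four bonds change order as drawn: C5-C9 drops to a single bond, C4-C3 drops to a single bond, C3-C5 rises to a double bond, and C1-C2 passes from the triple bond of the alkyne to a double bond.

New in `CO[C@@H:9]1[CH:5]=[CH:3][C@H:4](C)[CH:1]=[C:2]1C#N` is a ring of six carbons, with its two double bonds at C3-C5 and C1-C2, separated by C9 on one side and C4 on the other. C9 now bears the methoxy group and one hydrogen, with the cyano-bearing C2 as its ring neighbour. C4 bears the methyl group and one hydrogen. Both C9 and C4 are drawn as stereocentres.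

On geometries from B3LYP-D3(BJ)/def2-SVP throughout: electronic energies in the gas phase, with barriers from the separated molecules. The barrier of this step: 18.3 kcal/mol at B3LYP/def2-SVP; 9.3 kcal/mol at B3LYP-D3(BJ)/def2-SVP; the move, -9.0 kcal/mol. Its class, 78 steps computed alike, has a median of -8.5 kcal/mol for that change, with eight of ten from -9.8 kcal/mol to -7.3 kcal/mol: this step lies inside that span. What to allow for on a next step of this class computed alike: 1.3 kcal/mol around the barrier at B3LYP/def2-SVP with the class's median added, as in eight of ten or more of these steps. Held against this step: the sum, 9.8 kcal/mol, lies 0.5 kcal/mol from the barrier at B3LYP-D3(BJ)/def2-SVP, 9.3 kcal/mol: inside the allowance. With the geometries unchanged, a better level, ωB97M-V/def2-TZVP, gives this step a barrier of 16.7 kcal/mol.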